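Start with what you can see in the drawing: `CS(=O)(=O)[N:5]=[N+:9]=[N-:7].C[C:6]#[CH:3]>>CS(=O)(=O)[n:5]1[n:9][n:7][cH:3][c:6]1C`. N5 carries the methylsulfonyl group. C6 carries the methyl group, and C3 carries a hydrogen. Which bonds have to form? N5-C6 forms, and N7-C3 forms. The product, `C[c:6]1[cH:3][n:7][n:9][n:5]1S(C)(=O)=O`, is a five-membered ring of N5, N9, N7, C3 and C6.

The step drawn here, read from left to right, is a 1,3-dipolar cycloaddition of an azide to an alkyne.

What would you expect from the structures alone? The forecaster reasoned that the sulfonyl group would draw electron density out of the azide. That pull should make this azide more reactive toward a simple alkyne than an alkyl azide. The forecaster expected a real climb all the same, with two pi systems having to distort. The barrier should then sit somewhat below that of a plain alkyl azide. And the energy of the whole step? The forecaster reasoned that two pi bonds would be traded for two sigma bonds. It thought that the new ring would add stabilisation of its own. The reaction energy should then be strongly negative.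

So how high is the climb? Fix the convention before you look at any number: unless the sentence names something else, read every energy as electronic energy at ωB97M-V/def2-TZVP on geometries from B3LYP-D3(BJ)/def2-SVP in the gas phase and every barrier as measured from the separated molecules. The calculation gives a 19.1 kcal/mol barrier at ωB97M-V/def2-TZVP//B3LYP-D3(BJ)/def2-SVP in the gas phase, in electronic energy, above the separated molecules. The blind forecast of 23.0 kcal/mol for the barrier in electronic energy above the separated molecules at ωB97M-V/def2-TZVP//B3LYP-D3(BJ)/def2-SVP in the gas phase proved 3.9 kcal/mol too high.

What happens when you change the kind of energy? With zero-point energy you have a 20.0 kcal/mol barrier at ωB97M-V/def2-TZVP//B3LYP-D3(BJ)/def2-SVP in the gas phase, in electronic energy with zero-point energy, above the separated molecules. Enthalpy comes next, with a 19.4 kcal/mol barrier at ωB97M-V/def2-TZVP//B3LYP-D3(BJ)/def2-SVP in the gas phase, in enthalpy, above the separated molecules. And free energy? Here you meet a 31.3 kcal/mol barrier at ωB97M-V/def2-TZVP//B3LYP-D3(BJ)/def2-SVP in the gas phase, in free energy (harmonic, 1 atm), above the separated molecules. Treat the low modes after Grimme and you have a 31.6 kcal/mol barrier at ωB97M-V/def2-TZVP//B3LYP-D3(BJ)/def2-SVP in the gas phase, in free energy (low modes after Grimme, 1 atm), above the separated molecules.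

One more choice remains for you to make. The standard state of a free energy for dissolved molecules is the reference concentration of unit molarity, to which every species is referred. On that footing you find a 29.4 kcal/mol barrier at ωB97M-V/def2-TZVP//B3LYP-D3(BJ)/def2-SVP in the gas phase, in free energy (harmonic, 1 M), above the separated molecules. The low modes after Grimme give a 29.8 kcal/mol barrier at ωB97M-V/def2-TZVP//B3LYP-D3(BJ)/def2-SVP in the gas phase, in free energy (low modes after Grimme, 1 M), above the separated molecules.

And where does the step lead? The path has a -61.2 kcal/mol reaction energy at ωB97M-V/def2-TZVP//B3LYP-D3(BJ)/def2-SVP in the gas phase, in electronic energy, between the minima at the two ends of the path. The geometry method gives a -60.4 kcal/mol reaction energy at B3LYP-D3(BJ)/def2-SVP in the gas phase, in electronic energy, between the minima at the two ends of the path. The step has a -65.4 kcal/mol reaction energy at ωB97M-V/def2-TZVP//B3LYP-D3(BJ)/def2-SVP in the gas phase, in electronic energy, between the separate, relaxed molecules of the two sides. The blind forecast of -59.0 kcal/mol for the reaction energy in electronic energy between the separate, relaxed molecules of the two sides at ωB97M-V/def2-TZVP//B3LYP-D3(BJ)/def2-SVP in the gas phase proved 6.4 kcal/mol too high.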